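The forecaster could see the drawn molecules, the bonds that change, the level, the medium and what was asked; it could see no energy, no length and no other number of the calculation. The reaction as drawn is `COc1ccc([C:2]#[N+:8][N-:9]C)cc1.CS[C:7]#[CH:3]>>COc1ccc(-[c:2]2[n:8][n:9](C)[cH:3][c:7]2SC)cc1`. As drawn, from left to right, this step is a 1,3-dipolar cycloaddition of a nitrile imine to an alkyne. Partner A is `C[N-:9][N+:8]#[C:2]c1ccc(OC)cc1`, which bears C2, N8 and N9, and partner B is `[CH:3]#[C:7]SC`, which bears C3 and C7.

The drawing of partner A has a chain of three atoms. C2 carries the methoxy-substituted aryl ring and is triply bonded to N8, which has a formal positive charge. N8 is joined to N9, which has a formal negative charge and carries a methyl group. In partner B a triple bond joins C7 and C3. C7 carries the methylthio group and C3 carries a hydrogen. Two bonds form, C2-C7 and N9-C3. The product is a five-membered ring of three carbons and two adjacent nitrogens, and the aryl group and the methylthio group stand on neighbouring carbons of that ring.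

From these structures the forecaster reasoned that the methylthio group should raise the filled pi level of the alkyne. It reasoned that the same group should concentrate density on the remote carbon C3. The forecaster expected the empty level of the nitrile imine to be largest on C2. It concluded that the natural pairing would put C2 on C3. The forecaster reasoned that the drawn pairing of C2 with C7 and N9 with C3 should work against this polarisation. The forecaster argued that this mismatch should push the barrier up. It expected the reactive dipole and its methoxy group to hold that cost in check. On the geometry, the forecaster reasoned that C2 should be the more strongly bonding end of the dipole. It thought that the carbon-carbon contact should build overlap sooner than the nitrogen-carbon contact. The forecaster expected C2-C7 to be somewhat shorter than N9-C3 at the transition state, with both still long. The forecaster inferred from those long contacts and the expected barrier that the transition state should be early.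

The calculated path comes next. The path has a single stage. Its saddle point has a single imaginary frequency of 301i cm-1. An energy scale is needed before any height can be named. Unless something else is named, an energy here is an electronic energy at ωB97M-V/def2-TZVP on geometries from B3LYP-D3(BJ)/def2-SVP in the gas phase and a barrier is counted from the complex of the two partners. Keeping the structures of the saddle point and of the minima on both sides as B3LYP-D3(BJ)/def2-SVP gave them, the barrier in electronic energy above the complex of the two partners in the gas phase is 6.8 kcal/mol at B3LYP-D3(BJ)/def2-SVP, 8.6 kcal/mol at M06-2X/6-31G(d), 9.2 kcal/mol at ωB97X-D/6-311+G(d,p), 9.0 kcal/mol at ωB97X-D/def2-SVP and 8.4 kcal/mol at ωB97M-V/def2-TZVP. The blind forecast of 13.5 kcal/mol for the barrier in electronic energy above the complex of the two partners at ωB97M-V/def2-TZVP//B3LYP-D3(BJ)/def2-SVP in the gas phase came out 5.1 kcal/mol too high.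

The surrounding medium is the next question. The barrier, counted from the complex of the two partners, moves by 0.3 kcal/mol on the way from the gas phase into the SMD (solvation model based on density) continuum model of acetonitrile, at B3LYP-D3(BJ)/def2-SVP, in electronic energy: the two values count as about the same. The barrier, counted from the complex of the two partners, moves by 0.1 kcal/mol on the way from the gas phase into the SMD (solvation model based on density) continuum model of toluene, at B3LYP-D3(BJ)/def2-SVP, in electronic energy: the two values count as about the same. Past the saddle point the path ends in the ring product, with a -106.9 kcal/mol reaction energy between the minima at the two ends of the path, in electronic energy at ωB97M-V/def2-TZVP//B3LYP-D3(BJ)/def2-SVP in the gas phase.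

The frontier levels of the two partners come next. Partner A has the HOMO of partner A at -5.7 eV at B3LYP-D3(BJ)/def2-SVP and the LUMO of partner A at -1.2 eV at B3LYP-D3(BJ)/def2-SVP. Partner B has the HOMO of partner B at -6.2 eV at B3LYP-D3(BJ)/def2-SVP and the LUMO of partner B at -0.1 eV at B3LYP-D3(BJ)/def2-SVP. Pairing these levels across the two partners gives two gaps. The gap from the HOMO of partner A to the LUMO of partner B at B3LYP-D3(BJ)/def2-SVP, 5.5 eV, is larger than the gap from the HOMO of partner B to the LUMO of partner A at B3LYP-D3(BJ)/def2-SVP, 5.0 eV.

The geometry of the saddle point is taken one contact at a time. The optimised structure has C2-C7 measuring 2.49 Å at the transition state. The forecast of 2.25 Å for C2-C7 came out 0.24 Å too short. The nitrogen-carbon contact shows N9-C3 measuring 2.29 Å. The forecast of 2.40 Å for N9-C3 came out 0.11 Å too long, which counts as a hit. The guess that C2-C7 would be shorter than N9-C3 at the transition state did not hold. For comparison, the ring in the product has C2-C7 measuring 1.44 Å at the product end of the path and N9-C3 measuring 1.36 Å.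

Electron counts and bond orders describe the same point in another way. By bond order is meant the Wiberg bond order in the IAO basis, by charge the IAO charge, at B3LYP-D3(BJ)/def2-SVP. Between the partners, partner A has given up 0.10 e of charge at the transition state, and partner B has taken up 0.10 e of charge at the transition state. At one end of the dipole the atom charges are -0.06 e on C2 at the reactant end of the path and 0.01 e on C2 at the transition state. At the other end they are -0.27 e on N9 at the reactant end of the path and -0.20 e on N9 at the transition state.

Among the bonds, the two new contacts are compared directly. The bond order of C2-C7 at the transition state, 0.17, and that of N9-C3, 0.22, are about the same. The multiple bonds of the two partners stand at C2-N8 with a bond order of 2.05 at the transition state and C7-C3 with a bond order of 2.56. The imaginary mode adds a view of the motion itself: of the stretching of the two forming bonds in the imaginary mode, C2-C7 makes up 46%, and of the stretching of the two forming bonds in the imaginary mode, N9-C3 makes up 54%. At the transition state, N9-C3 and C2-C7 are about equally far along, with a synchronicity of 0.88 at the transition state.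

How far have the new bonds come at the saddle point? C2-C7 has covered 13% of the way to its product bond order at the transition state, and N9-C3 has covered 17% of the way to its product bond order. The two forming bonds have made 15% of their change in bond order on average. The blind forecast that the transition state would be early holds: the saddle point is early.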